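`CCCC[S:9]C.C=C[CH2:7][Cl:1]`

The sulfur S9 of `CCCC[S:9]C` carries a butyl group and a methyl group. C7 of `C=C[CH2:7][Cl:1]` carries the chlorine Cl1 and stands next to a carbon-carbon double bond. The reaction as drawn is `CCCC[S:9]C.C=C[CH2:7][Cl:1]>>C=C[CH2:7][S@@+:9](C)CCCC.[Cl-:1]`. As drawn, from left to right, this step is a bimolecular alkylation of a sulfide by an alkyl halide to a sulfonium salt. S9-C7 forms and C7-Cl1 breaks. Both partners are neutral as drawn, whereas the products are a sulfonium cation, with the positive formal charge on S9, and a chloride anion.

From these structures one would expect S9 to attack C7 from the side opposite Cl1. A neutral sulfur should be only a moderately reactive attacker, and chloride should be a decent leaving group. The double bond next to C7 should lower the climb, and the soft sulfur should suit the soft carbon. The polar medium should ease the separation of charge as well. The forecaster judged that such a step would be accessible but not trivial. The forecaster reasoned that a backside displacement would change the two bonds together in one transition state. The forecaster expected that transition state to be late because neutral partners would climb toward an ion pair, with the new sulfur-carbon bond already substantially formed. The path should run through a single saddle with no intermediate, which would make it one stage.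

What follows is electronic energy at B3LYP-D3(BJ)/ma-def2-SVP (with p functions on hydrogen) in a conductor-like polarizable continuum model of acetonitrile wherever nothing else is named, with each barrier counted from the complex of the two partners; the geometries were optimised in that medium too. By bond order is meant the Wiberg bond order in the IAO basis, by charge the IAO charge.

In the calculation the two bonds to watch are S9-C7 and C7-Cl1: at 3% of the stretch of the path in which the bonds change the electronic energy at B3LYP-D3(BJ)/ma-def2-SVP (with p functions on hydrogen) in a conductor-like polarizable continuum model of acetonitrile is 3.3 kcal/mol above the complex of the two partners, with S9-C7 at 3.07 Å (bond order 0.04), C7-Cl1 at 1.96 Å (0.83). Where does the transition state lie? The transition state comes at 43% of the stretch of the path in which the bonds change. The blind forecast that the transition state would be late does not hold: the two forming and breaking bonds have made 45% of their change in bond order at the transition state, on average: by that measure (under 40% early, over 60% late) it is central; where it lies on the way, in per cent of the stretch, is another measure.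

How high is the climb? The calculation gives a barrier in electronic energy above the complex of the two partners at ωB97M-V/def2-TZVP//B3LYP-D3(BJ)/ma-def2-SVP (with p functions on hydrogen) in a conductor-like polarizable continuum model of acetonitrile that comes to 20.5 kcal/mol. On the path itself the climb is a barrier in electronic energy above the complex of the two partners at B3LYP-D3(BJ)/ma-def2-SVP (with p functions on hydrogen) in a conductor-like polarizable continuum model of acetonitrile that comes to 10.3 kcal/mol. The blind forecast of 20.0 kcal/mol for the barrier in electronic energy above the complex of the two partners at B3LYP-D3(BJ)/ma-def2-SVP (with p functions on hydrogen) in a conductor-like polarizable continuum model of acetonitrile lies 9.7 kcal/mol over the calculated value.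

Do the two bonds change together or one after the other? The blind forecast that the two bonds would change together along the path does not hold: along the path C7-Cl1 changes before S9-C7. C7-Cl1 reaches half of its change at 36% of the stretch of the path in which the bonds change, and S9-C7 reaches half of its change at 61% of that stretch.

Now the shape of the path. The blind forecast that the path would run in one stage holds: the path has a single stage.

Return to S9-C7 and C7-Cl1: at 97% of the stretch of the path in which the bonds change the electronic energy at B3LYP-D3(BJ)/ma-def2-SVP (with p functions on hydrogen) in a conductor-like polarizable continuum model of acetonitrile is 2.2 kcal/mol below the complex of the two partners, with S9-C7 at 2.02 Å (bond order 0.83), C7-Cl1 at 3.04 Å (0.03). The point at 97% of that stretch is not the path's end: its energy stands 8.7 kcal/mol above the minimum at the product end of the path. The step shows a reaction energy in electronic energy between the minima at the two ends of the path at B3LYP-D3(BJ)/ma-def2-SVP (with p functions on hydrogen) in a conductor-like polarizable continuum model of acetonitrile that comes to -10.9 kcal/mol.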